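`[Pd:1]<-1(<-[CH2:4]=[CH:2]1C(=O)OC)([Br:5])(<-[P:3](C1CCCCC1)(C1CCCCC1)C1CCCCC1)[c:6]1cc(cc(N2C([C@@H]3CCCC[C@@H]3C2=O)=O)c1)Cl`

My organic partner today is methyl acrylate, and it sits on Pd1 through its alkene carbons, C2 and C4, with the methyl ester on C2 and a bare methylene at C4. Beside it on the same metal lies an aryl ring, attached through C6. That ring carries a chlorine and an imide nitrogen, and the imide ring is fused to a cyclohexane ring with a pair of stereocentres at the fusion. Here is the step, methyl acrylate and its aryl partner on palladium: `[Pd:1]<-1(<-[CH2:4]=[CH:2]1C(=O)OC)([Br:5])(<-[P:3](C1CCCCC1)(C1CCCCC1)C1CCCCC1)[c:6]1cc(cc(N2C([C@@H]3CCCC[C@@H]3C2=O)=O)c1)Cl>>[Pd:1]1<-2([Br:5])(<-[P:3](C3CCCCC3)(C3CCCCC3)C3CCCCC3)<-[c:6]3([CH2:4][C@@H:2]1C(=O)OC)[cH]2c(cc(Cl)c3)N1C([C@@H]2CCCC[C@@H]2C1=O)=O`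

The step is the shift of an aryl carbon from palladium to a bound alkene. Reading the drawing takes one convention first. Arrows mark atoms through which ligands lend electrons to the metal, and arrows from neighbouring carbons stand together for one side-on hold. OrbMol v2 (a neural network potential) supplied energies and coordinates. Now, what else is on the metal? The ligands on Pd1 at the start include tricyclohexylphosphine and bromide. And which atoms move? As drawn, C6-C4 forms, Pd1-C4 breaks and Pd1-C6 loosens. In the end drawing C4 is a methylene linking C6 to C2, and C2 has become a stereocentre carrying the ester, a hydrogen and Pd1. The chlorine, the imide and the ester each stay on the atom they started on.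

The drawing leaves a few things open. What stands across the metal from what at each end? At the start C6 stands across Pd1 from Br5, at the end C2 from P3, and no rearranged form was calculated. Does the alkene have to turn first? The alkene starts near the plane of the other ligands, so no turn from an upright form is in the barrier. Where does the aryl ring end up? The ring that moved stays on Pd1 at the end, side-on through C6 and its neighbour.

On to the shape at the three points, starting with the new bond. C6-C4 passes from 2.71 Å through 1.96 Å at the top of the barrier to 1.52 Å. Next, the aryl carbon on the metal. Pd1-C6 is 2.03 Å in the starting form and 2.14 Å at the top of the barrier. Then the alkene end that leaves Pd1. In the starting form Pd1-C4 is 2.40 Å, at the top of the barrier 2.33 Å, in the final form 2.76 Å. C2 stays attached to the metal throughout. At the top of the barrier Pd1-C2 is 2.12 Å, in the final form 2.06 Å. Now the alkene's own bond. C2-C4 reads 1.43 Å at the top of the barrier, against 1.35 Å in the starting form and 1.52 Å in the final form. Last, the ligands outside the change. Pd1-P3 reads 2.36 Å at the top of the barrier, against 2.31 Å in the starting form and 2.42 Å in the final form. At the top of the barrier Pd1-Br5 measures 2.46 Å; it is 2.52 Å in the starting form and 2.43 Å in the final form.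

Then the energies, the part I actually want to remember. OrbMol v2 was fitted to ωB97M-V/def2-TZVPD; a small network trained at this level on similar steps corrected its electronic energies. Time to read the profile. Barriers count from the first minimum, in gas-phase electronic energy. Climbing from the starting form takes a 12.8 kcal/mol barrier. A single starting conformer underlies the barrier. The step ends 8.6 kcal/mol below its start. The final form sits under a return barrier of 21.4 kcal/mol. The earlier and later steps of the cycle were not calculated.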